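How close can someone get to this step from the structures alone, with no calculation at hand?

Let us take it slowly. The forecaster saw the structures, the bonds that change, the level, the medium and what was asked; it saw no number of the calculation. The reaction as drawn is `Cn1cc[n:8]c1.C=C[CH2:3][Br:4]>>C=C[CH2:3][n+:8]1ccn(C)c1.[Br-:4]`. As drawn, from left to right, this step is a Menshutkin-type alkylation of an azine or azole at nitrogen by an alkyl halide. Partner A is `Cn1cc[n:8]c1`, which bears N8, and partner B is `C=C[CH2:3][Br:4]`, which bears C3 and Br4.

Read the drawing before anything else. Partner A is a five-membered ring with two nitrogens, and one of them carries a methyl group. N8 is the ring nitrogen without that methyl group. In partner B, C3 is the methylene carbon that carries Br4, and it stands next to the carbon-carbon double bond. Going from left to right, N8-C3 forms and C3-Br4 breaks. The products are a ring cation and a bromide ion.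

Now follow the forecaster's thinking. The forecaster reasoned that N8 would be a good neutral nucleophile with an exposed lone pair. It expected bromide to be an excellent leaving group. The forecaster argued that the continuum would stabilise the departing charge. It reasoned that the double bond next to C3 would delocalise the positive charge at that carbon in the transition state. The forecaster expected a barrier below that of an unactivated primary alkyl bromide with the same nucleophile. It thought that the charge separation along the path would favour a roughly synchronous transition state. The forecaster pictured the carbon-bromine bond stretched beyond its normal length and the new nitrogen-carbon bond still long. It concluded that neither bond should dominate and that the transition state would be central.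

Now we leave the forecast and turn to the calculation, one item at a time. The saddle point has a single imaginary frequency of 345i cm-1. The path has a single stage. The three reacting atoms form an angle N8-C3-Br4 of 164° at the transition state.

Look at the bond to bromine first: the optimised structures have C3-Br4 at 2.01 Å at the reactant end of the path and C3-Br4 at 2.51 Å at the transition state. For this length, the forecast of 2.45 Å for C3-Br4 is 0.06 Å shorter than the calculated value and counts as a hit. Now the bond to the ring nitrogen: the computed path has N8-C3 at 1.47 Å at the product end of the path and N8-C3 at 2.30 Å at the transition state. The forecast of 2.10 Å for N8-C3 is 0.20 Å shorter than the calculated value.

Lengths alone leave open how far each bond has come, and bond orders speak to that. The bond orders are of Wiberg's kind, in the IAO basis and the charges are IAO charges. The saddle point carries N8-C3 with a bond order of 0.23 at the transition state and C3-Br4 with a bond order of 0.45. N8-C3 has covered 25% of the way to its product bond order, while C3-Br4 has covered 51% of the way to its product bond order. The two forming and breaking bonds have made 38% of their change in bond order on average. On the position of the saddle point along the path, the blind forecast that the transition state would be central does not hold: this is an early transition state. At the transition state, C3-Br4 is further along than N8-C3. The transition state is thus less synchronous than the forecaster expected when it concluded that neither bond should dominate.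

Next come the charges. Along the path we meet N8 with a charge of -0.41 e at the reactant end of the path and N8 with a charge of -0.28 e at the transition state. On the bromine side we meet Br4 with a charge of -0.15 e at the reactant end of the path and Br4 with a charge of -0.61 e at the transition state. Counted by molecule, partner A has given up 0.20 e of charge at the transition state, and partner B has taken up 0.20 e of charge at the transition state.

That leaves the orbitals and the energies, and here the ground rules matter. Unless something else is named, barriers are counted from the complex of the two partners and given in electronic energy, in a conductor-like polarizable continuum model of acetonitrile, at B3LYP-D3(BJ)/ma-def2-SVP (with p functions on hydrogen); the geometries were optimised in that medium too. Which pair of frontier orbitals lies closer? The gap from the HOMO of partner B to the LUMO of partner A, 7.5 eV, is larger than the gap from the HOMO of partner A to the LUMO of partner B, 5.2 eV.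

Now the energies. Start with what each molecule pays to reach its shape at the saddle point. The electronic distortion energy of partner A at B3LYP-D3(BJ)/ma-def2-SVP (with p functions on hydrogen) in a conductor-like polarizable continuum model of acetonitrile, 0.2 kcal/mol, is smaller than that of partner B, 13.2 kcal/mol. Beside these stands an electronic interaction energy of -5.3 kcal/mol between the two distorted partners at the transition state at B3LYP-D3(BJ)/ma-def2-SVP (with p functions on hydrogen) in a conductor-like polarizable continuum model of acetonitrile. The step as a whole has a reaction energy of -28.1 kcal/mol between the minima at the two ends of the path, in electronic energy at B3LYP-D3(BJ)/ma-def2-SVP (with p functions on hydrogen) in a conductor-like polarizable continuum model of acetonitrile. The climb comes out as a 10.0 kcal/mol barrier above the complex of the two partners, in electronic energy at B3LYP-D3(BJ)/ma-def2-SVP (with p functions on hydrogen) in a conductor-like polarizable continuum model of acetonitrile. The blind forecast of 21.0 kcal/mol for the barrier in electronic energy above the complex of the two partners at B3LYP-D3(BJ)/ma-def2-SVP (with p functions on hydrogen) in a conductor-like polarizable continuum model of acetonitrile lies 11.0 kcal/mol over the calculated value.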